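Let us begin with what the forecaster can see and what it cannot. It sees the structures and the bonds that change, and it sees no number from the calculation. We are going to stand where it stood for a while, with nothing on the board except the drawing: `C=C/[CH:3]=[N+:5](\C)[CH2-:2].c1coc([C:1]#[CH:6])n1>>C=C[C@@H:3]1[N:5](C)[CH2:2][C:1](c2ncco2)=[CH:6]1`.

The step drawn here, read from left to right, is a 1,3-dipolar cycloaddition of an azomethine ylide to an alkyne.

Partner A is `C=C/[CH:3]=[N+:5](/[CH2-:2])C`, which bears C2, C3 and N5, and partner B is `[CH:6]#[C:1]c1ncco1`, which bears C1 and C6.

Let us read the drawing slowly. On the left N5 carries the formal positive charge and C2 the formal negative charge. N5 also bears a methyl group, C3 bears a vinyl group, and C2 has hydrogens and nothing else. On the other molecule C1 bears the oxazolyl ring and C6 bears a hydrogen. Two bonds form, C3-C6 and C2-C1. Walk around the new ring with a finger: C1 to C2, C2 to N5, N5 to C3, C3 to C6, and C6 back to C1, five atoms in all. C3-N5, drawn double on the left, drops to a single bond. C6-C1 is drawn triple on the left and double on the right. The vinyl group and the oxazolyl ring come through the drawing untouched.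

Now the forecaster's reasoning, told briefly. The forecaster reasoned that C2, a bare carbon, would be strongly nucleophilic. It expected C3 to be less so, partly delocalized into the vinyl group. It thought the oxazolyl ring should make the alkyne an electron-poor partner. The forecaster expected C2-C1 to be the more advanced contact at the transition state, and it expected C3-C6 to stay the longer of the two. The forecaster reasoned that the step would release a great deal of energy as the new bonds close. It concluded that the transition state should come early, well before the product geometry. The forecaster judged this ylide a very reactive dipole, and it expected the alkyne to meet it readily. It thought the vinyl group would add only slightly to the barrier.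

That is as far as the structures can take anyone, and we now turn to the calculation. It locates a saddle point with a single imaginary frequency of 288i cm-1. Along the path the bonds change in one stage. What moves at that saddle point? C3-C6 makes up 54% of the stretching of the two forming bonds in the imaginary mode, and C2-C1 makes up 46% of the stretching of the two forming bonds in the imaginary mode.

Take the contact between C3 and C6. The optimised structure has a C3-C6 distance of 2.33 Å at the transition state, and the path ends with a C3-C6 distance of 1.51 Å at the product end of the path. The blind forecast of 2.45 Å for C3-C6 at the transition state was 0.12 Å too long, which counts as a hit.

Now the other contact, between C2 and C1. Here the saddle point shows a C2-C1 distance of 2.52 Å, and the path closes on a C2-C1 distance of 1.51 Å at the product end of the path. The blind forecast of 2.25 Å for C2-C1 at the transition state was 0.27 Å too short.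

Distances alone leave open how far the electrons have moved, and for that we need a measure of bonding. Charges are IAO charges and bond orders are Wiberg bond orders in the IAO basis, at B3LYP-D3(BJ)/def2-SVP. The new contacts carry a C3-C6 bond order of 0.25 at the transition state and a C2-C1 bond order of 0.18. The bonds that were there from the start stand at a C3-N5 bond order of 1.25, a C6-C1 bond order of 2.54 and an N5-C2 bond order of 1.38. On the scale of each bond's own change, C3-C6 stands at 23% of its change in bond order, and C2-C1 stands at 17% of its change in bond order. The blind forecast that C2-C1 would be the more advanced contact and C3-C6 the longer one does not hold: it is the other way round. The saddle point also has a synchronicity of 0.84 at the transition state. On average the two forming bonds stand at 20% of their change in bond order at the transition state. The blind forecast that the transition state would be early holds: the saddle point is early.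

Energies come next, and we fix our terms before writing any on the board. Unless the sentence names something else, read every energy as electronic energy with zero-point energy at ωB97M-V/def2-TZVP on geometries from B3LYP-D3(BJ)/def2-SVP in the gas phase and every barrier as measured from the complex of the two partners. We ask what it takes to bend each molecule into its saddle-point geometry. The electronic distortion energy of partner A at B3LYP-D3(BJ)/def2-SVP in the gas phase, 5.6 kcal/mol, and that of partner B, 5.6 kcal/mol, are about the same. On the other side of the ledger stands an electronic interaction energy of -16.4 kcal/mol between the two distorted partners at the transition state at B3LYP-D3(BJ)/def2-SVP in the gas phase.

For the whole step, from one end of the board to the other, the calculation arrives at a -75.8 kcal/mol reaction energy in electronic energy with zero-point energy between the minima at the two ends of the path at ωB97M-V/def2-TZVP//B3LYP-D3(BJ)/def2-SVP in the gas phase.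

That leaves the height of the pass. The climb comes out as a 3.9 kcal/mol barrier in electronic energy with zero-point energy above the complex of the two partners at ωB97M-V/def2-TZVP//B3LYP-D3(BJ)/def2-SVP in the gas phase. The blind forecast of 11.0 kcal/mol for the barrier in electronic energy with zero-point energy above the complex of the two partners at ωB97M-V/def2-TZVP//B3LYP-D3(BJ)/def2-SVP in the gas phase was 7.1 kcal/mol too high.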